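Which groups sit on the reacting atoms? The step as drawn is `c1cc([CH:7]=[CH2:1])cs1.C[C:5](=[O:9])[O:10][OH:6]>>c1cc([C@@H:7]2[CH2:1][O:6]2)cs1.C[C:5]([OH:9])=[O:10]`. A thiophene ring stands on C7, and C1 is the methylene end of the double bond C1-C7. In the second molecule, the peroxide bond O6-O10 joins the hydroxyl end, O6 with H6, to an acetyl group, in which C5 bears a methyl group and the carbonyl oxygen O9.

What are the molecules on each side? On the left stand vinylthiophene, `C=Cc1ccsc1`, and peracetic acid, `CC(=O)OO`. On the right stand a thienyl oxirane, `c1cc([C@@H]2CO2)cs1`, and acetic acid, `CC(=O)O`.

As drawn, from left to right, this step is an epoxidation of an alkene by a peracid (the Prilezhaev reaction).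

Which bonds are new on the product side? Three bonds form: C1-O6, C7-O6 and H6-O9. The first two of these give O6 a place between C1 and C7. The oxirane is a three-membered ring of two carbons and one oxygen, and the thiophene ring is its substituent. The product is drawn with one configuration at C7.

Which bonds are gone? Two bonds break: O6-H6 and O6-O10.

Which bonds change in order as drawn? C1-C7 drops to a single bond. In the acid, C5-O9 drops to a single bond, and O10-C5 rises to a double bond, with the former H6 now on O9.

In this class two molecules become two others; the two reaction energies told here are taken between the separate, relaxed molecules of the two sides, as the product side's energy less the reactant side's; the geometries, the harmonic frequencies and the energies all come from one level, B3LYP-D3(BJ)/def2-SVP in the gas phase. The electronic reaction energy of this step, -44.8 kcal/mol, becomes -43.5 kcal/mol with zero-point energy: the correction amounts to +1.3 kcal/mol. Zero-point energy is what vibrations hold even at absolute zero: the correction is the product side's zero-point energy less the reactant side's. Class aside, over 2,071 computed steps in which two molecules become two others, none larger than 23 non-hydrogen atoms, the median of the corrections is +1.2 kcal/mol and four in five fall between -0.2 kcal/mol and +1.8 kcal/mol; so a step of no known class is estimated by its electronic reaction energy plus 1.2 kcal/mol, with 1.4 kcal/mol as the margin. A step run backwards has the opposite correction, though, so that estimate holds only for steps like those counted. Within the class, over 503 counted steps, the correction has its median at +1.4 kcal/mol; +1.0 kcal/mol to +1.7 kcal/mol holds four of five; this step lies inside that range. The class's rule gives a further step's reaction energy with zero-point energy as its electronic reaction energy plus 1.4 kcal/mol, give or take 0.4 kcal/mol, as far as that range reaches from the median; what the margin covers is the correction's spread, not the error of a reaction energy. On this step the coarser rule gives -43.6 kcal/mol against -43.5 kcal/mol computed: 0.1 kcal/mol apart, inside the coarser rule's margin of 1.4 kcal/mol. By the class's rule the estimate is -44.8 kcal/mol plus 1.4 kcal/mol, or -43.4 kcal/mol: a gap of 0.1 kcal/mol to the computed -43.5 kcal/mol, inside that rule's margin of 0.4 kcal/mol; here the two rules come equally near.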